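`CO[B:4](OC)[C@@H:5]1[CH:7]=[CH:3][CH:9]=[C:6]1CC#N`

The dimethoxyboryl group sits on C5, a ring carbon that bears one hydrogen. Next to C5 stand C7 and C6, and C6 carries the cyanomethyl group on a carbon of the diene. The step as drawn is `CO[B:4](OC)[C@@H:5]1[CH:7]=[CH:3][CH:9]=[C:6]1CC#N>>CO[B:4](OC)[C@:6]1(CC#N)[CH:5]=[CH:7][CH:3]=[CH:9]1`.

Which bonds change? B4-C5 breaks and B4-C6 forms. C5-C7 and C9-C3 each rise to a double bond, while C6-C9 and C3-C7 each drop to a single bond. In the product, C6 bears both the boron and the cyanomethyl group, and the diene carries no substituent.

The step drawn here, read from left to right, is a [1,5]-sigmatropic shift of a boryl group around a cyclopentadiene ring.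

What should such a shift cost? The forecaster reasoned that the empty orbital on boron would accept electron density from the diene at the saddle point. It reasoned that this would give a bridged, delocalised structure. The oxygen lone pairs of the two methoxy groups should donate into that same orbital. The forecaster expected that donation to weaken the stabilisation of the saddle point.

And the energy of the product? The forecaster judged a ring carbon with two substituents to be less favourable than an alkyl group on the diene. The product should then lie uphill of the reactant.

How high is the climb? Unless something else is named, an energy here is an electronic energy at ωB97M-V/def2-TZVP on geometries from B3LYP-D3(BJ)/def2-SVP in the gas phase and a barrier is counted from the reactant at its lowest located minimum. The calculation gives a barrier of 21.2 kcal/mol in electronic energy above the reactant at its lowest located minimum at ωB97M-V/def2-TZVP//B3LYP-D3(BJ)/def2-SVP in the gas phase. The blind forecast of 17.0 kcal/mol for the barrier in electronic energy above the reactant at its lowest located minimum at ωB97M-V/def2-TZVP//B3LYP-D3(BJ)/def2-SVP in the gas phase lies 4.2 kcal/mol under the calculated value.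

From where is that climb counted? The path itself begins at a minimum of its own. Counted from there, the path shows a barrier of 20.2 kcal/mol in electronic energy above the minimum at the reactant end of the path at ωB97M-V/def2-TZVP//B3LYP-D3(BJ)/def2-SVP in the gas phase.

What does the level of theory do to the number? One set of structures, the saddle point and the minima on both sides as optimised at B3LYP-D3(BJ)/def2-SVP, gives a barrier in electronic energy above the reactant at its lowest located minimum in the gas phase of 21.9 kcal/mol at B3LYP-D3(BJ)/def2-SVP, 22.6 kcal/mol at B3LYP-D3(BJ)/def2-TZVP, 22.4 kcal/mol at ωB97X-D/6-311+G(d,p), 21.7 kcal/mol at ωB97X-D/def2-TZVP and 21.2 kcal/mol at ωB97M-V/def2-TZVP. Three shifts come next, one at a time. With B3LYP-D3(BJ)/def2-SVP as the reference, B3LYP-D3(BJ)/def2-TZVP//B3LYP-D3(BJ)/def2-SVP moves the barrier, counted from the reactant at its lowest located minimum, by no more than 0.7 kcal/mol, in electronic energy in the gas phase: the two values count as about the same. With B3LYP-D3(BJ)/def2-SVP as the reference, ωB97X-D/6-311+G(d,p)//B3LYP-D3(BJ)/def2-SVP moves the barrier, counted from the reactant at its lowest located minimum, by no more than 0.5 kcal/mol, in electronic energy in the gas phase: the two values count as about the same. With B3LYP-D3(BJ)/def2-SVP as the reference, ωB97X-D/def2-TZVP//B3LYP-D3(BJ)/def2-SVP moves the barrier, counted from the reactant at its lowest located minimum, by no more than 0.2 kcal/mol, in electronic energy in the gas phase: the two values count as about the same.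

The next question is the medium around the molecule. Going from the gas phase to a conductor-like polarizable continuum model of acetonitrile at B3LYP-D3(BJ)/def2-SVP, in electronic energy, lowers the barrier, counted from the reactant at its lowest located minimum, by 2.3 kcal/mol. Next, going from the gas phase to the SMD (solvation model based on density) continuum model of acetonitrile at B3LYP-D3(BJ)/def2-SVP, in electronic energy, lowers the barrier, counted from the reactant at its lowest located minimum, by 2.3 kcal/mol. For the second solvent, going from the gas phase to a conductor-like polarizable continuum model of toluene at B3LYP-D3(BJ)/def2-SVP, in electronic energy, lowers the barrier, counted from the reactant at its lowest located minimum, by 1.2 kcal/mol. Then, going from the gas phase to the SMD (solvation model based on density) continuum model of toluene at B3LYP-D3(BJ)/def2-SVP, in electronic energy, moves the barrier, counted from the reactant at its lowest located minimum, by 0.7 kcal/mol: the two values count as about the same.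

Where does the step lead? The shift has a reaction energy that comes to 3.3 kcal/mol in electronic energy between the reactant and the product, each at its lowest located minimum at ωB97M-V/def2-TZVP//B3LYP-D3(BJ)/def2-SVP in the gas phase. The blind forecast of 3.0 kcal/mol for the reaction energy in electronic energy between the reactant and the product, each at its lowest located minimum at ωB97M-V/def2-TZVP//B3LYP-D3(BJ)/def2-SVP in the gas phase lies 0.3 kcal/mol under the calculated value and counts as a hit. The path has a reaction energy that comes to 5.4 kcal/mol in electronic energy between the minima at the two ends of the path at ωB97M-V/def2-TZVP//B3LYP-D3(BJ)/def2-SVP in the gas phase. The geometry's own level gives a reaction energy that comes to 6.4 kcal/mol in electronic energy between the minima at the two ends of the path at B3LYP-D3(BJ)/def2-SVP in the gas phase.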